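`CO[C:6]1=[CH:3][C:4](=O)[C@@H:9]1CC#N>>CO/[C:6]([CH:3]=[C:4]=O)=[CH:9]/CC#N`

`CO[C:6]1=[CH:3][C:4](=O)[C@@H:9]1Cl>>CO/[C:6]([CH:3]=[C:4]=O)=[CH:9]/Cl`

The two reactions shown share their class: either one, taken from left to right as drawn, is an electrocyclic ring opening of a cyclobutenone to a vinylketene.

The cyanomethyl member and the chloro member share one carbon skeleton and one set of bond changes. The left-hand side of each is a four-membered ring of carbon atoms, carrying a ketone carbonyl group and, on its one ring double bond, a methoxy group. The right-hand side of each is an open chain with no ring. By the labels, C4 bears the carbonyl oxygen, C6 the methoxy group, C3 a hydrogen, and C9 a hydrogen and the varied group. C4-C9 breaks: the right-hand side lacks this bond. C3-C6, the ring double bond, drops to a single bond. C4-C3 rises to a double bond, which stands beside the carbon-oxygen double bond at C4. C6-C9 also rises to a double bond. The one group that is changed stands on C9. The cyanomethyl member has a methylene carbon bonded to C9, and that carbon carries the cyano group; the chloro member has a chlorine atom bonded directly to C9. The group thus sits on an atom whose bonds change, on both sides: on the left-hand side C9 is an end of C4-C9, on the right-hand side an end of the double bond C6-C9.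

One definition serves both members: right-hand side less left-hand side, taken between the reactant and the product, each at its lowest located minimum; neither the level nor the medium changes: each number is a reaction energy at B3LYP-D3(BJ)/def2-SVP in the gas phase; which member has the lower, that is the more negative, reaction energy is said only for differences above 1.0 kcal/mol; the same structures, optimised at B3LYP-D3(BJ)/def2-SVP, are used for both kinds of energy, and the harmonic frequencies come from that level; in the zero-point-corrected energy each molecule's electronic energy is raised by the zero-point energy of its harmonic vibrations.

In electronic energy, 2.2 kcal/mol is computed as the reaction energy of the cyanomethyl member, 0.3 kcal/mol as that of the chloro member: a difference of 1.9 kcal/mol, and the chloro member lies lower.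

The reaction energies in the zero-point-corrected energy are 1.1 kcal/mol (the cyanomethyl member) and -0.8 kcal/mol (the chloro member); the chloro member's reaction energy is the lower of the two, by 1.9 kcal/mol.

Run the chloro member's reaction forwards and the cyanomethyl member's backwards, on paper: the energy of that exchange is the chloro member's reaction energy less the cyanomethyl member's.

Between electronic energy and the zero-point-corrected energy the shifts in reaction energy are -1.1 kcal/mol for the cyanomethyl member, -1.1 kcal/mol for the chloro member: the difference stays at -1.9 kcal/mol, the same to the tenth.

For this class the count runs over 275 pairs, which draw on 256 reactions: a pair's difference changes by a median of 0.2 kcal/mol, against 1.1 kcal/mol for a reaction energy alone, both as sizes; in eight pairs out of ten the change is 0.4 kcal/mol or less; of 198 pairs with a lower member in electronic energy, that member is still the lower in the zero-point-corrected energy in 193, the other one in none, and the call is too close in 5; that count includes this pair.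

On a further pair from this class, estimate the difference in the zero-point-corrected energy by the one in electronic energy; eight times out of ten the two lie within 0.4 kcal/mol; the ranking is kept in 193 of 198 ranked pairs; the 0.2 kcal/mol of a difference compares with 1.1 kcal/mol for a reaction energy on its own: at least double; whether the harmonic treatment is right in itself, these counts do not say.

The rule holds exactly here: the difference is the same to the tenth at both settings; and the chloro member keeps the lower reaction energy from electronic energy to the zero-point-corrected energy.

How often such an estimate holds was counted on some computed cases of the class; for further cases it may hold less often.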